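Trust the drawing only as far as it goes, and start with what it can vouch for. In `[CH:1]#[N+:2][NH-:4]` the atoms run C1, N2, N4. C1 carries one hydrogen and is drawn with a triple bond to N2, which bears a formal positive charge; N4 carries one hydrogen and a formal negative charge. In `[CH:5]1=[C:8](C2CC2)CCCC1` a six-membered ring holds the double bond C8-C5. C8 bears a cyclopropyl group, C5 bears one hydrogen, and each of the two is also tied to a methylene group of the ring.

The change as drawn is `[CH:1]#[N+:2][NH-:4].C1CC[C:8](C2CC2)=[CH:5]C1>>C1CC[C@:8]2(C3CC3)[CH:1]=[N:2][NH:4][C@@H:5]2C1`.

As drawn, from left to right, this step is a 1,3-dipolar cycloaddition of a nitrile imine to an alkene.

Now hold the two sides against each other. Two bonds form, C1-C8 and N4-C5. C8-C5 drops to a single bond. C1-N2 is drawn triple on the left and double on the right. The product holds a five-membered ring fused to the six-membered one. C8 ends with four carbon neighbours, the formal charges are gone, and the hydrogens on C1, N4 and C5 all stay where they were.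

That much is drawing; the rest belongs to the calculation. Unless something else is named, an energy here is an electronic energy at B3LYP-D3(BJ)/def2-SVP in the gas phase and a barrier is counted from the complex of the two partners. By bond order is meant the Wiberg bond order in the IAO basis.

How far apart are C1 and C8, and N4 and C5, at the opening of the stretch in which the bonds change? The point at 1% of the stretch of the path in which the bonds change has an electronic energy at B3LYP-D3(BJ)/def2-SVP in the gas phase of 9.7 kcal/mol above the complex of the two partners, with 2.59 Å for C1-C8 (bond order 0.06), 2.71 Å for N4-C5 (0.05).

The path runs in one stage.

Where, then, does the transition state lie? The transition state is reached at 30% of the stretch of the path in which the bonds change.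

And how far have the bond changes come at that saddle point? Judged by how far the bond changes have come at the transition state, 27% on average (under 40% early, over 60% late), the transition state is early; the per cent of the stretch says where it lies on the way, which is another measure.

How high does it stand, and does the figure survive a second method on the same geometry? The climb comes out as a 15.2 kcal/mol barrier in electronic energy above the complex of the two partners at B3LYP-D3(BJ)/def2-SVP in the gas phase. Beside it stands a 16.9 kcal/mol barrier in electronic energy above the complex of the two partners at ωB97M-V/def2-TZVP//B3LYP-D3(BJ)/def2-SVP in the gas phase.

Past the saddle point, what do the same two pairs of atoms, C1 with C8 and N4 with C5, look like? The point at 76% of the stretch of the path in which the bonds change has an electronic energy at B3LYP-D3(BJ)/def2-SVP in the gas phase of 14.1 kcal/mol below the complex of the two partners, with 1.66 Å for C1-C8 (bond order 0.87), 2.03 Å for N4-C5 (0.73).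

The path goes on beyond the point at 76% of that stretch: the energy there is still 37.5 kcal/mol above the minimum at the product end of the path. The step has a reaction energy that comes to -51.6 kcal/mol in electronic energy between the minima at the two ends of the path at B3LYP-D3(BJ)/def2-SVP in the gas phase.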